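For the reaction `C/[N:6]=[N+:8](\C)[N-:7]c1cccc(F)c1.[CH:1]#[CH:9]>>C[N:6]1[N:8](C)[N:7](c2cccc(F)c2)[CH:9]=[CH:1]1`, which bonds have to change, and how high is the barrier on the way there?

Two bonds have to be made: N6-C1 and N7-C9. Nothing has to break outright, and you can check that by reading the drawing atom by atom. N6-N8 is a double bond in the reactant, and in the product it drops to a single bond. C1-C9 is a triple bond in the reactant, and in the product it drops to a double bond.

Now look at each partner in turn. The first is an open chain of three nitrogens, N6, N8 and N7. N6 carries a methyl group. N8, in the middle, carries a second methyl group and a formal plus charge. N7 carries a formal minus charge and a phenyl ring that bears fluorine at the meta position. The other partner is acetylene: two carbons, C1 and C9, each with one hydrogen.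

Take the chain by its two ends. N6 reaches C1, N7 reaches C9, and N8 in the middle gains no new bond. The two carbons are alike as drawn, so it makes no difference to the product which one N6 takes. The new bonds tie both ends of the chain through the carbons, so the product has a five-membered ring, running N6, N8, N7, C9, C1. The formal charges of the reactant are gone there: each of the three nitrogens is drawn neutral, with three single bonds. The methyl groups stay on N6 and N8, and the aryl ring stays on N7. C9 and C1 keep one hydrogen each.

Both new bonds belong to the same step, and the calculation locates a single saddle point for it. At that saddle point the reacting atoms form a ring of five atoms.

No structure was relaxed in a solvent: each number there rests on single points at the gas-phase geometries and is set against the gas phase; energies are electronic, at B3LYP-D3(BJ)/def2-SVP, the barrier counted from the complex of the two partners; 0.5 kcal/mol or less counts as about the same. The calculation finds a barrier of 17.5 kcal/mol in the gas phase. Acetonitrile raises the barrier by 1.4 kcal/mol in the conductor-like model and raises it by 1.0 kcal/mol in SMD. Toluene raises the barrier by 0.8 kcal/mol in the conductor-like model and raises it by 0.2 kcal/mol in SMD: the second counts as about the same as in the gas phase. In the conductor-like model the barrier comes out 0.6 kcal/mol higher in acetonitrile than in toluene. By charge is meant the IAO charge. The labelled atoms are the chain nitrogens N6, N8 and N7 and the acetylene carbons C1 and C9: at them N6-C1 and N7-C9 form, N6-N8 drops to a single bond, C1-C9 drops to a double bond, and N8-N7 stands single as drawn on both sides. The labelled atoms bear 0.26 e less charge, whatever its sign, at the transition state than at the reactant end of the path. Take 100 steps computed alike whose labelled atoms bear over 0.10 e less charge, signs aside, at the transition state: acetonitrile in the conductor-like model lowers the barrier in 31 of them, leaves it about the same in 35 and raises it in 34; this step is among the 34 with the higher barrier; in SMD acetonitrile raises this step's barrier.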